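`CC(C)C[C@@H:8]([C:9]#[CH:2])[O:7][CH:3]=[CH2:6]`

I start with the ring in which the bonds change. At the saddle point the reacting atoms form a ring of six: C2, C9, C8, O7, C3 and C6. I trace them in the reactant `CC(C)C[C@@H:8]([C:9]#[CH:2])[O:7][CH:3]=[CH2:6]`. C8 carries the isobutyl chain, the alkyne carbon C9 and the ether oxygen O7. O7 leads on to C3, and C3 is doubly bonded to the methylene end C6. At the other end, C9 is triply bonded to C2, which holds one hydrogen.

Now the product, `CC(C)C[CH:8]=[C:9]=[CH:2][CH2:6][CH:3]=[O:7]`. I go bond by bond. C6-C2 forms. O7-C8 breaks. C3-O7 rises to a double bond, so C3 becomes the aldehyde carbon. C6-C3 drops to a single bond. C8-C9 rises to a double bond. C9-C2 goes from triple to double as drawn. That leaves C9 with two double bonds, an allene, and the chain ends in an aldehyde. One bond forms, one breaks, four change their order. I commit to that.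

The geometries come next. The saddle point and the minima on both sides were optimised at B3LYP-D3(BJ)/def2-SVP, in the gas phase. Every other level is a single point on those structures.

Before any energy I fix the convention: barriers are counted from the reactant at its lowest located minimum; unless something else is named they are given in electronic energy, in the gas phase, at B3LYP-D3(BJ)/def2-SVP.

What is open? What does a change of level do to this barrier? Which way does each shift point, and by how much? I take the levels by name: the other level with the same functional, then the next functional, then the next.

For the same functional in the other basis set, going from B3LYP-D3(BJ)/def2-SVP to B3LYP/6-31G(d)//B3LYP-D3(BJ)/def2-SVP, in electronic energy in the gas phase, lowers the barrier, counted from the reactant at its lowest located minimum, by 1.3 kcal/mol (this shift includes the effect of dropping the dispersion correction).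

On to the second level: going from B3LYP-D3(BJ)/def2-SVP to PBE0-D3(BJ)/def2-SVP//B3LYP-D3(BJ)/def2-SVP, in electronic energy in the gas phase, raises the barrier, counted from the reactant at its lowest located minimum, by 1.6 kcal/mol.

For the third, going from B3LYP-D3(BJ)/def2-SVP to ωB97X-D/6-311+G(d,p)//B3LYP-D3(BJ)/def2-SVP, in electronic energy in the gas phase, raises the barrier, counted from the reactant at its lowest located minimum, by 4.7 kcal/mol.

Those are the shifts. How high is the barrier itself at each level? I keep the same order of levels. At the geometry's own level the calculation finds a barrier in electronic energy above the reactant at its lowest located minimum at B3LYP-D3(BJ)/def2-SVP in the gas phase that comes to 28.0 kcal/mol.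

Then the single points, one at a time. The same functional in the other basis set yields a barrier in electronic energy above the reactant at its lowest located minimum at B3LYP/6-31G(d)//B3LYP-D3(BJ)/def2-SVP in the gas phase that comes to 26.7 kcal/mol.

The second single point comes out as a barrier in electronic energy above the reactant at its lowest located minimum at PBE0-D3(BJ)/def2-SVP//B3LYP-D3(BJ)/def2-SVP in the gas phase that comes to 29.5 kcal/mol.

The third single point has a barrier in electronic energy above the reactant at its lowest located minimum at ωB97X-D/6-311+G(d,p)//B3LYP-D3(BJ)/def2-SVP in the gas phase that comes to 32.6 kcal/mol.

Now the other side of the step. What is the reaction energy from the vinyl ether to the allenyl aldehyde? For the geometry's own level I note a reaction energy in electronic energy between the separate, relaxed molecules of the two sides at B3LYP-D3(BJ)/def2-SVP in the gas phase that comes to -22.7 kcal/mol.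

The next entry is a reaction energy in electronic energy between the separate, relaxed molecules of the two sides at B3LYP/6-31G(d)//B3LYP-D3(BJ)/def2-SVP in the gas phase that comes to -24.9 kcal/mol.

Then comes a reaction energy in electronic energy between the separate, relaxed molecules of the two sides at PBE0-D3(BJ)/def2-SVP//B3LYP-D3(BJ)/def2-SVP in the gas phase that comes to -24.2 kcal/mol.

The fourth entry is a reaction energy in electronic energy between the separate, relaxed molecules of the two sides at ωB97X-D/6-311+G(d,p)//B3LYP-D3(BJ)/def2-SVP in the gas phase that comes to -22.9 kcal/mol.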